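`CO[C:6](=O)[C@:8]1(C)[CH:9]=[CH:7][CH:3]=[C:5]1OC(C)C>>CO[C:6](=O)[C@:5]1(OC(C)C)[C:8](C)=[CH:9][CH:7]=[CH:3]1`

`CO[C:6](=O)[C@@:8]1(C)[CH:9]=[CH:7][CH:3]=[C:5]1COC(C)=O>>CO[C:6](=O)[C@@:5]1(COC(C)=O)[C:8](C)=[CH:9][CH:7]=[CH:3]1`

One class holds both reactions shown: taken from left to right as drawn, either one is a [1,5]-sigmatropic shift of an acyl group around a cyclopentadiene ring.

Both reactions have on their left-hand side a cyclopentadiene ring with one saturated carbon, which bears a methyl group and a methyl ester group. In the isopropoxy member and in the acetoxymethyl member alike, that carbon is C8, the ester carbon bonded to it is C6, and the ring atoms in sequence are C8, C9, C7, C3 and C5. On the right-hand side of both members, the ester group stands on C5, which is the saturated ring carbon there. The right-hand side has the new bond C6-C5, and C6-C8 is lost. In the ring, C8-C9 rises to a double bond and C3-C7 rises to a double bond, while C5-C3 drops to a single bond and C7-C9 drops to a single bond. The one group that is changed stands on C5, an atom whose bonds change: an isopropoxy group, bonded through its oxygen, in the isopropoxy member, and an acetoxymethyl group, bonded through its methylene carbon, in the acetoxymethyl member. On the left-hand side this group sits on a ring carbon that is double-bonded to C3 and is the ring neighbour of C8, the atom that holds C6. On the right-hand side the group and C6 stand on C5.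

Reaction energies are ranked with their signs, the more negative being the lower, and not ranked at 1.0 kcal/mol or less apart; neither kind of energy has structures of its own: structures and harmonic frequencies are those of B3LYP-D3(BJ)/def2-SVP; both reaction energies are defined alike: the difference between the reactant and the product, each at its lowest located minimum, with the left-hand side subtracted; only the kind of energy changes; level and medium stay B3LYP-D3(BJ)/def2-SVP and the gas phase; in the free energies the temperature is 298.15 K and each molecule is an ideal gas at 1 atm. The reaction energies in electronic energy are 8.4 kcal/mol (the isopropoxy member) and -0.1 kcal/mol (the acetoxymethyl member); the difference comes to 8.5 kcal/mol, and the lower value belongs to the acetoxymethyl member. The isopropoxy member has a reaction energy of 7.7 kcal/mol in free energy, the acetoxymethyl member one of -0.3 kcal/mol: the acetoxymethyl member is lower in reaction energy by 8.0 kcal/mol. Subtracting the isopropoxy member's reaction energy from the acetoxymethyl member's gives the energy of a formal exchange: the acetoxymethyl member's reaction forwards, the isopropoxy member's backwards. As the kind of energy changes, the isopropoxy member's reaction energy shifts by -0.7 kcal/mol, the acetoxymethyl member's by -0.2 kcal/mol: the difference goes from -8.5 kcal/mol to -8.0 kcal/mol, a change of 0.5 kcal/mol. The count for this class covers 126 pairs built from 121 reactions: a reaction energy shifts by 0.8 kcal/mol in the median, a difference by 0.4 kcal/mol (sizes only); eight in ten differences change by 1.1 kcal/mol at most; a lower member can be named in electronic energy in 60 pairs: in free energy the same member is lower in 49, the other in none, and the call is too close in 11; that count includes this pair. On a further pair from this class, the difference in electronic energy is kept as the estimate in free energy, with 1.1 kcal/mol either way covering eight cases out of ten; the lower member stays the lower in 49 of 60 pairs that can be ranked; the 0.4 kcal/mol of a difference compares with 0.8 kcal/mol for a reaction energy on its own: at least double; whether the harmonic treatment is right in itself, these counts do not say. This pair's own difference changes by 0.5 kcal/mol between the two settings, within the rule's 1.1 kcal/mol; and the acetoxymethyl member keeps the lower reaction energy from electronic energy to free energy.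

How often such an estimate holds was counted on some computed cases of the class; for further cases it may hold less often.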